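Bonds to make in `C/[N:8]=[N+:5](\C)[N-:1]C(=O)C(F)(F)F.C1CC1[C:9]#[CH:3]>>C[N:8]1[N:5](C)[N:1](C(=O)C(F)(F)F)[C:9](C2CC2)=[CH:3]1`: N8-C3 and N1-C9, both new on the product side, with neither atom pair joined in the reactants.

The step drawn here, read from left to right, is a 1,3-dipolar cycloaddition of an azimine to an alkyne.

Left side, the nitrogen molecule: an open chain of three nitrogens, N8, N5, N1 in that order. N8 carries a methyl group and is double-bonded to N5. N5 carries a second methyl group and the formal plus charge. N1 carries the formal minus charge and a trifluoroacetyl group, attached through its carbonyl carbon.

The other molecule on the left is a terminal alkyne, with C3 and C9 joined by the triple bond. C3 is the end carbon and carries a hydrogen. C9 carries a cyclopropyl group, attached through one of its three ring carbons.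

Right side: a single product molecule, a five-membered ring of three nitrogens and two carbons. Orientation as drawn: N8 bonds to the hydrogen-bearing carbon C3, and N1 bonds to the cyclopropyl-bearing carbon C9.

Nothing breaks outright here; no atom leaves its partner and no fragment is shed. N8-N5 drops to a single bond. C3-C9, triple on the left, is a double bond on the right and now lies in the ring. Each of the three ring nitrogens has three single bonds and no formal charge. The trifluoroacetyl group on N1 and the cyclopropyl group on C9 stand on adjacent ring atoms.

The comparison is of electronic energies in the gas phase; a reaction energy is the difference between the separate, relaxed molecules of the two sides; the geometries come from B3LYP-D3(BJ)/def2-SVP and stay the same at both levels. The reaction energy of this step is -64.7 kcal/mol at B3LYP-D3(BJ)/def2-SVP, -53.2 kcal/mol at B3LYP-D3(BJ)/def2-TZVP: the reaction energy shifts by +11.5 kcal/mol. Among the 413 steps counted for this class, the shift has its median at +9.5 kcal/mol; +7.8 kcal/mol to +11.4 kcal/mol holds eight of ten; this step, one of those counted, lies over that span. For a further step in this class, its reaction energy at B3LYP-D3(BJ)/def2-SVP plus 9.5 kcal/mol stands for the one at B3LYP-D3(BJ)/def2-TZVP; the margin is 1.9 kcal/mol, as far as that span reaches from the median; it is the shift's spread that the margin measures: how near either level comes to the true value is another matter. On this step: -64.7 kcal/mol plus 9.5 kcal/mol gives -55.2 kcal/mol, where B3LYP-D3(BJ)/def2-TZVP gives -53.2 kcal/mol; the difference, 2.0 kcal/mol, is outside the margin.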